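The groups next to the reacting atoms can be read off `C/[N:5]=[N+:3](\C)[N-:6]C(=O)C(F)(F)F.CC[C:4]#[C:9]C>>CC[C:4]1=[C:9](C)[N:5](C)[N:3](C)[N:6]1C(=O)C(F)(F)F`. N5 carries a methyl group. The central N3 carries a methyl group and the formal positive charge, and N6 carries the formal negative charge and a trifluoroacetyl group. In the alkyne, C4 carries an ethyl group and C9 a methyl group.

As drawn, from left to right, this step is a 1,3-dipolar cycloaddition of an azimine to an alkyne.

Which bonds are new? Two bonds form, N5-C9 and N6-C4. The product is a ring of five atoms, N5, N3, N6, C4 and C9, with C4 and C9 joined by a double bond, and N5 and N3 now joined by a single bond.

What should decide the height of the climb? The forecaster reasoned that the trifluoroacetyl group would pull density from N6 and lower the occupied orbital of the dipole. It thought that this orbital would still lie high, and that its main partner would be the unoccupied orbital of the alkyne. The forecaster judged that an alkyne with only alkyl groups would be an unactivated partner.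

What should the product be worth? The forecaster expected the step to release energy by trading the alkyne pi bond and the delocalised dipole for two strong sigma bonds between nitrogen and carbon. It thought that the three adjacent nitrogens in the ring and the lost conjugation of the acyl group would temper that gain.

How high is the climb, then? The level is ωB97M-V/def2-TZVP//B3LYP-D3(BJ)/def2-SVP in the gas phase and the energies are given in electronic energy, unless something else is named; a barrier is counted from the separated molecules. The calculation gives a barrier of 13.5 kcal/mol in electronic energy above the separated molecules at ωB97M-V/def2-TZVP//B3LYP-D3(BJ)/def2-SVP in the gas phase. On the height of the climb, the blind forecast of 16.0 kcal/mol for the barrier in electronic energy above the separated molecules at ωB97M-V/def2-TZVP//B3LYP-D3(BJ)/def2-SVP in the gas phase lies 2.5 kcal/mol over the calculated value.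

What happens to that number as the kind of energy changes? With zero-point energy the step has a barrier of 14.6 kcal/mol in electronic energy with zero-point energy above the separated molecules at ωB97M-V/def2-TZVP//B3LYP-D3(BJ)/def2-SVP in the gas phase.

The enthalpy of activation is the heat content of the saddle point minus that of the starting molecules, with zero-point and thermal energy included on both sides. For this step it appears as a barrier of 13.9 kcal/mol in enthalpy above the separated molecules at ωB97M-V/def2-TZVP//B3LYP-D3(BJ)/def2-SVP in the gas phase.

The harmonic treatment gives a barrier of 29.6 kcal/mol in free energy (harmonic, 1 atm) above the separated molecules at ωB97M-V/def2-TZVP//B3LYP-D3(BJ)/def2-SVP in the gas phase. The low-mode treatment gives a barrier of 29.3 kcal/mol in free energy (low modes after Grimme, 1 atm) above the separated molecules at ωB97M-V/def2-TZVP//B3LYP-D3(BJ)/def2-SVP in the gas phase.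

The standard state is the remaining choice. The two treatments then give a barrier of 27.7 kcal/mol in free energy (harmonic, 1 M) above the separated molecules at ωB97M-V/def2-TZVP//B3LYP-D3(BJ)/def2-SVP in the gas phase and a barrier of 27.4 kcal/mol in free energy (low modes after Grimme, 1 M) above the separated molecules at ωB97M-V/def2-TZVP//B3LYP-D3(BJ)/def2-SVP in the gas phase.

Where else can the count start? The second zero is the complex that the two partners form at the reactant end of the path. From there the step has a barrier of 18.7 kcal/mol in electronic energy above the complex of the two partners at ωB97M-V/def2-TZVP//B3LYP-D3(BJ)/def2-SVP in the gas phase. In free energy the same zero gives a barrier of 22.2 kcal/mol in free energy (harmonic, 1 M) above the complex of the two partners at ωB97M-V/def2-TZVP//B3LYP-D3(BJ)/def2-SVP in the gas phase.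

Where does the step lead? The step has a -63.1 kcal/mol reaction energy in electronic energy between the separate, relaxed molecules of the two sides at ωB97M-V/def2-TZVP//B3LYP-D3(BJ)/def2-SVP in the gas phase. The blind forecast of -48.0 kcal/mol for the reaction energy in electronic energy between the separate, relaxed molecules of the two sides at ωB97M-V/def2-TZVP//B3LYP-D3(BJ)/def2-SVP in the gas phase lies 15.1 kcal/mol over the calculated value. The path has a -48.5 kcal/mol reaction energy in electronic energy between the minima at the two ends of the path at ωB97M-V/def2-TZVP//B3LYP-D3(BJ)/def2-SVP in the gas phase. The geometry level has a -48.3 kcal/mol reaction energy in electronic energy between the minima at the two ends of the path at B3LYP-D3(BJ)/def2-SVP in the gas phase.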